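Which bonds have to be broken in the step `CC(=O)OC[C@@:7]1(c2ccccc2)[CH2:6][C:1](=O)[O:3]1>>CC(=O)OC[C:7](c1ccccc1)=[O:3].O=[C:1]=[CH2:6]`, which bonds end up double, and what does each molecule on the two sides carry at its reacting atoms?

As drawn, from left to right, this step is a [2+2] cycloreversion of a beta-lactone to a ketene and a carbonyl compound.

Two bonds have to be broken, C6-C7 and O3-C1. No bond forms between atoms that were apart in the reactant. The left side holds one molecule, the beta-lactone, a cyclic ester with a four-membered ring. Its ring atoms are C7, C6, C1 and O3, in that order, with O3 bonded to both C1 and C7. C1 is the carbonyl carbon of the lactone, and C6 is a methylene carbon between C1 and C7. Outside the ring, C7 carries a phenyl group and a methylene group that bears an acetate ester through its oxygen. With O3, C6 and these two groups as four different partners, C7 is a stereocentre in the drawing.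

The right side holds two molecules. One is a ketone built around C7 and O3, and C7-O3 rises to a double bond. C7 is then the carbonyl carbon, with the phenyl group and the methylene of the acetate side chain as its two carbon partners, and it is a stereocentre no more. The ketone's oxygen is O3, the former ring oxygen. The other molecule is ketene, made up of C6, C1 and the oxygen on C1, and C6-C1 rises to a double bond. C1 then has two double bonds, one to C6 and one to its oxygen, and C6 is a methylene end with two hydrogens.

The comparison is of electronic energies in the gas phase; by reaction energy is meant the difference between the separate, relaxed molecules of the two sides; the two levels differ in how the energy is computed, not in the structures: the geometries are those of B3LYP-D3(BJ)/def2-SVP.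

This step's reaction energy reads 26.3 kcal/mol at M06-2X/def2-TZVP and 28.4 kcal/mol at ωB97M-V/def2-TZVP: a shift of +2.1 kcal/mol.

For this class (167 counted steps), the median shift is +1.6 kcal/mol and eight of ten fall between +1.0 kcal/mol and +2.1 kcal/mol; among those counted, this step lies at the upper end of that span.

For a further step in this class, add 1.6 kcal/mol to its reaction energy at M06-2X/def2-TZVP to estimate the one at ωB97M-V/def2-TZVP, usually to within 0.6 kcal/mol (how far that span reaches from its median); what the margin covers is the shift's spread among the counted steps, not the error of either level.

This step by the rule: 26.3 kcal/mol plus 1.6 kcal/mol comes to 27.9 kcal/mol, where ωB97M-V/def2-TZVP gives 28.4 kcal/mol; the two values lie 0.5 kcal/mol apart, inside the margin.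

How often such an estimate holds was counted on some computed cases of the class; for further cases it may hold less often.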